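I start with what the forecaster could see: the drawn structures, the bonds that change, the method and the medium. It saw no energy, no length, no bond order. I put myself in the same place and read the drawing.

The reaction is `C/[N:5]=[C:7](\C)[CH:4]=[CH2:9].[H][H]>>C[NH:5][C:7]1(C)[CH2:9][CH2:4]1`. To fix the names, partner A is `[H][H]`, which bears Ha and Hb, and partner B is `[CH2:9]=[CH:4]/[C:7](C)=[N:5]/C`, which bears C4, N5, C7 and C9. I go through the changes one at a time. Hb-Ha breaks. N5-Hb forms, which puts one hydrogen on the nitrogen. C4-Ha forms, which puts the other hydrogen on the inner carbon of the vinyl group. C7-C9 forms, and this new bond closes a ring of three carbons in the product `CNC1(C)CC1`. Two methyl groups ride along, one on the nitrogen and one on the carbon next to it. They take no part. At the saddle point the reacting atoms form a ring of six atoms. That is all the drawing tells me.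

Now the forecaster's reasoning. The forecaster pictured a single event in which the hydrogen molecule is split while the small ring closes. It reasoned that the hydrogen molecule would have to bridge two atoms that are not neighbours. It thought that the orbital alignment should be poor. It argued that the bond between the two hydrogens should be costly to break and that the product should give up the conjugation of the starting chain. The forecaster expected a barrier above that of ordinary hydrogen transfers. On the geometry, the forecaster reasoned that both new bonds to hydrogen should be partly made before ring closure could be driven. It expected the bond between the hydrogens to be stretched at the saddle point. It expected the ring bond to be the closing event and to be long there still. The forecaster assumed a reaction with little energy change overall. It guessed a central transition state.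

I commit to that picture and turn to the computed results. I take geometry before energy. The hydrogen molecule begins with Hb-Ha at 0.77 Å at the reactant end of the path. The optimised saddle point has Hb-Ha at 1.16 Å at the transition state. The forecast of 1.10 Å for Hb-Ha came out 0.06 Å too short, which counts as a hit.

Next I ask about the bond that closes the ring. In the saddle-point structure I find C7-C9 at 2.41 Å. On this distance, the forecast of 2.10 Å for C7-C9 came out 0.31 Å too short. For scale, the finished ring has C7-C9 at 1.51 Å at the product end of the path.

The two bonds to hydrogen come next. The same structure shows N5-Hb at 1.22 Å at the transition state and C4-Ha at 1.56 Å.

What moves in the imaginary mode? The calculation finds a single imaginary frequency of 1634i cm-1. Within that motion, of the stretching of the four forming and breaking bonds in the imaginary mode, Hb-Ha makes up 59%, and of the stretching of the four forming and breaking bonds in the imaginary mode, C7-C9 makes up 0%.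

Now the height of the saddle point. I need a convention before I quote an energy: energies are given in electronic energy at B3LYP-D3(BJ)/def2-SVP in the gas phase, unless something else is named, and a barrier is counted from the separated molecules. The climb comes out as a barrier in electronic energy above the separated molecules at B3LYP-D3(BJ)/def2-SVP in the gas phase that comes to 49.6 kcal/mol. The blind forecast of 70.0 kcal/mol for the barrier in electronic energy above the separated molecules at B3LYP-D3(BJ)/def2-SVP in the gas phase came out 20.4 kcal/mol too high.

One question is left: how far has each bond come at the saddle point? A word on definitions: the bond orders are of Wiberg's kind, in the IAO basis and the charges are IAO charges. For the breaking bond, Hb-Ha has covered 68% of the way to its product bond order at the transition state. For the bonds to hydrogen, N5-Hb has covered 57% of the way to its product bond order, and C4-Ha has covered 44% of the way to its product bond order. For the ring bond, C7-C9 has covered 13% of the way to its product bond order. The sequence on the way down is also given: along the path Hb-Ha changes before C7-C9. On average the four forming and breaking bonds stand at 45% of their change in bond order at the transition state. As to where the saddle point lies, the blind forecast that the transition state would be central holds: the saddle point is central.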